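`CC[N+:3](=[CH2:4])[O-:8].CC(C)OC[C:2]#[CH:9]`

Five atoms make up the ring in which the bonds change: C4, N3 and O8 from one reactant, C2 and C9 from the other. The reaction as drawn is `CC[N+:3](=[CH2:4])[O-:8].CC(C)OC[C:2]#[CH:9]>>CC[N:3]1[CH2:4][C:2](COC(C)C)=[CH:9][O:8]1`. As drawn, from left to right, this step is a 1,3-dipolar cycloaddition of a nitrone to an alkyne. In `CC[N+:3](=[CH2:4])[O-:8]`, N3 bears an ethyl group and a formal positive charge; it is doubly bonded to the methylene carbon C4 and singly bonded to O8, which bears a formal negative charge. In `CC(C)OC[C:2]#[CH:9]`, a triple bond joins C2 and C9; C9 carries a hydrogen, and C2 carries a methylene group linked through an ether oxygen to an isopropyl group. Two bonds form: C4-C2 joins the methylene carbon of the nitrone to the substituted carbon of the alkyne, and O8-C9 joins the oxygen of the nitrone to the alkyne carbon that bears the hydrogen. As drawn, C4-N3 drops to a single bond and C2-C9 drops to a double bond. In `CC[N:3]1[CH2:4][C:2](COC(C)C)=[CH:9][O:8]1`, a five-membered ring runs from N3 through C4, C2, C9 and O8 back to N3; N3 and O8 carry no formal charge there, N3 keeps the ethyl group, and C2 keeps the ether side chain. By bond order is meant the Wiberg bond order in the IAO basis. Distance and bond order are the two quantities that describe C4-C2 and O8-C9 along the path. Along the path the bonds change in one stage. Unless something else is named, barriers are counted from the complex of the two partners and given in electronic energy, in the gas phase, at B3LYP-D3(BJ)/def2-SVP. Along the path, the pairs of atoms to look at are C4 with C2 and O8 with C9: at 24% of the stretch of the path in which the bonds change, the electronic energy at B3LYP-D3(BJ)/def2-SVP in the gas phase is 12.5 kcal/mol above the complex of the two partners, with C4-C2 at 2.44 Å (bond order 0.14), O8-C9 at 2.28 Å (0.15). Where does the transition state lie? 43% of the stretch of the path in which the bonds change lies before the transition state. How high does it stand? The calculation finds a barrier of 15.6 kcal/mol at B3LYP-D3(BJ)/def2-SVP in the gas phase, in electronic energy, above the complex of the two partners. Beside it stands a barrier of 19.0 kcal/mol at ωB97M-V/def2-TZVP//B3LYP-D3(BJ)/def2-SVP in the gas phase, in electronic energy, above the complex of the two partners. Is this transition state early or late? Early or late is judged here by the bond orders: on average the two forming bonds have come 32% of their way at the transition state (early under 40%, late over 60%), which makes it early; the place on the way, in per cent of the stretch, is a second measure. Attention then returns to C4-C2 and O8-C9: at 99% of the stretch of the path in which the bonds change, the electronic energy at B3LYP-D3(BJ)/def2-SVP in the gas phase is 29.1 kcal/mol below the complex of the two partners, with C4-C2 at 1.56 Å (bond order 0.96), O8-C9 at 1.43 Å (1.00). At 99% of that stretch the path is not yet at its end: the energy there lies 13.0 kcal/mol above the minimum at the product end of the path. The step has a -42.1 kcal/mol reaction energy at B3LYP-D3(BJ)/def2-SVP in the gas phase, in electronic energy, between the minima at the two ends of the path.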